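Bonds at stake in `COC(OC)[N+:2]([BH3-:6])=[CH2:5]>>COC(OC)[N:2]([BH2:6])[CH3:5]`: H6-C5 has to be made, B6-H6 has to be broken. The step drawn here, read from left to right, is a hydride shift from boron to carbon in the Lewis adduct of a borane and an imine. The step starts from the Lewis adduct of the borane and the imine, and the B-N bond stays; the saddle point and the path are computed here for that adduct alone, in the gas phase. In the adduct, B6 carries three hydrogens, H6 among them, and a formal negative charge. N2 carries the formal positive charge and has three neighbours: B6, the methylene carbon C5 through a double bond, and a carbon bearing two methoxy groups and one hydrogen. C5 has two hydrogens and no other neighbour. Both reacting atoms, B6 and C5, are bonded to N2, so H6 shifts between two neighbours of one nitrogen. New in the product: H6 makes C5 a methyl carbon, and C5-N2 drops to a single bond. B6 now bears two hydrogens and no formal charge, and N2 is neutral. The geometries come from B3LYP-D3(BJ)/def2-SVP; the barriers, electronic energies in the gas phase, count from the reactant at its lowest located minimum. -0.5 kcal/mol: by so much this step's barrier moves from M06-2X/def2-TZVP, 26.4 kcal/mol, to ωB97M-V/def2-TZVP, 25.9 kcal/mol. The moves of 108 steps computed alike in its class have the median -0.5 kcal/mol; the middle eight tenths reach from -0.9 kcal/mol to +0.3 kcal/mol: this step lies inside that span. In the median the class hardly moves, by -0.5 kcal/mol: what matters is the allowance; for a next step computed alike expect the barrier at ωB97M-V/def2-TZVP within 0.8 kcal/mol of its barrier at M06-2X/def2-TZVP plus the class's median: eight of ten or more of the steps counted came within the allowance. Left as they are, this step's two barriers are 0.5 kcal/mol apart; adding the median gives 25.9 kcal/mol and leaves 0.0 kcal/mol: within the allowance. This step belongs to the 108 steps counted.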